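What could the forecaster see, and what stayed hidden? It had the drawn structures: the isocyanate `NC(O)[N:1]=[C:4]=O`, ethylene `[CH2:9]=[CH2:7]`, and the four-membered ring product `NC(O)[N:1]1[C:4](=O)[CH2:9][CH2:7]1`. It was also given the bonds that change, the method and the medium. No number of the calculation was open to it.

Which bonds change between the drawn pictures? C9-C4 forms and C7-N1 forms, and the four reacting atoms make up a ring of four at the transition state. In the reactant, N1 carries the carbon that bears the amino and hydroxy groups, and C4 stands between N1 and the oxygen. The two ethylene carbons carry only hydrogen.

How did the forecaster approach the two new bonds? The forecaster reasoned that C4 was the electrophilic centre of the isocyanate and N1 its nucleophilic atom. It expected the contact of an ethylene carbon with C4 to give the strongest stabilisation by charge transfer, so that this distance should be the shorter of the two at the saddle point. The forecaster thought that N1 would become properly nucleophilic only once the isocyanate had begun to bend at C4, so the distance to N1 should be the longer one.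

How did it approach the barrier? The forecaster argued that ethylene has no activating substituent, so its pi bond would have to be weakened a good deal at the saddle point. It expected no polar help in the gas phase, and it guessed a high barrier on those grounds. The forecaster judged that the group on N1 would shift the barrier neither up nor down by much.

Where did it place the transition state? The forecaster reasoned that one tight contact and one open contact would average out, and it guessed a central position.

What does the geometry of the saddle point look like? The calculation gives 1.88 Å for C9-C4 and 2.24 Å for C7-N1 at the transition state.

How far has the bonding changed there? A word on terms: by bond order is meant the Wiberg bond order in the IAO basis, by charge the IAO charge, at B3LYP-D3(BJ)/def2-SVP on the data set's geometries. The calculation gives a bond order of 0.47 for C9-C4 at the transition state and a bond order of 0.23 for C7-N1. On the shares of change: C9-C4 has made 50% of its change in bond order, and C7-N1 has made 23% of its change in bond order. For the pair, on average the two forming bonds stand at 37% of their change in bond order. The two bonds inside the partners stand at a bond order of 1.40 for C7-C9 and a bond order of 1.57 for N1-C4.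

How is the charge spread over the four ring atoms? The calculation finds C4 with a charge of 0.46 e and N1 with a charge of -0.43 e. On the ethylene side it finds C9 with a charge of -0.35 e and C7 with a charge of -0.08 e.

How high is the barrier? The convention comes ahead of the energies: unless something else is named, an energy here is an electronic energy at B3LYP-D3/TZVP in the gas phase, and a barrier is counted from the separate reactants, each as the data set optimised it on its own. The energies are the RGD1 data set's own, at B3LYP-D3/TZVP; the set assigned the saddle point to this reaction with a trained classifier and reports no path followed from it at a DFT level; bond orders and charges are ours, at B3LYP-D3(BJ)/def2-SVP on the data set's geometries. The calculation gives a barrier of 42.2 kcal/mol in electronic energy at B3LYP-D3/TZVP in the gas phase (above the separate reactants, each as the data set optimised it on its own). For the whole step it gives a reaction energy of -12.3 kcal/mol in electronic energy at B3LYP-D3/TZVP in the gas phase (between the molecules of the two sides, each as the data set optimised it on its own). For the way back it gives a reverse barrier of 54.5 kcal/mol in electronic energy at B3LYP-D3/TZVP in the gas phase (above the product as the data set optimised it on its own).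

What became of the guesses? On the carbon-carbon contact, the blind forecast of 2.05 Å for C9-C4 at the transition state came out 0.17 Å too long. On the carbon-nitrogen contact, the forecast of 2.45 Å for C7-N1 came out 0.21 Å too long. On the energy, the blind forecast of 36.0 kcal/mol for the barrier in electronic energy at B3LYP-D3/TZVP in the gas phase (above the separate reactants, each as the data set optimised it on its own) came out 6.2 kcal/mol too low. On the position, the blind forecast that the transition state would be central does not hold: the transition state is early.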